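For the ring closure `O=[C:3]=[C:8](O)[CH:7]=[CH2:9]>>O=[C:3]1[C:8](O)=[CH:7][CH2:9]1`, how high is the barrier above the reactant, and is the transition state early or late? The convention in which the answer is wanted is given next. The RGD1 data set reports no path followed from this saddle point at a DFT level; it assigned the saddle point to this reaction with a trained classifier. The saddle point and the energies are the set's: electronic energies at B3LYP-D3/TZVP in the gas phase, each side as the set optimised it. Ours, at B3LYP-D3(BJ)/def2-SVP on the set's geometries, are the bond orders (Wiberg, IAO basis) and the IAO charges.

The reactant `[CH2:9]=[CH:7][C:8](O)=[C:3]=O` is an open chain. C3 is the carbonyl carbon of a cumulated unit and is doubly bonded to C8; C8 bears the hydroxyl group and is singly bonded to C7; C7 is doubly bonded to the terminal methylene carbon C9. The product `O=[C:3]1[CH2:9][CH:7]=[C:8]1O` is a ring of four carbon atoms. Setting the two drawings side by side, the C9-C3 bond forms, C8-C3 drops to a single bond, C8-C7 rises to a double bond, and C7-C9 drops to a single bond. No bond breaks, and the carbonyl oxygen and the hydroxyl group keep their places. At the saddle point the reacting atoms C3, C8, C7 and C9 form a ring of four atoms.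

Three questions remain for the solver. How close are C9 and C3 at the saddle point, and what share of its change has the new bond made there? The optimised structure has a C9-C3 distance of 2.17 Å at the transition state, and C9-C3 has made 39% of its change in bond order. Where does that place the saddle point between the two sides? On this the computed verdict is that the transition state is early. What does the closure cost, and what does it return? The calculation finds a barrier of 20.3 kcal/mol above the reactant. For the balance between the two sides it gives a reaction energy that comes to -8.2 kcal/mol. The way back, opening of the ring, meets a reverse barrier of 28.5 kcal/mol above the product.

The answer: a barrier of 20.3 kcal/mol above the reactant at B3LYP-D3/TZVP; an early transition state.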